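What has to happen to the bonds in `CC(C)C[SiH2:8][C:1](C)=[O:4]>>CC(C)C[SiH2:8][O:4][C:1]C`, and how far does the barrier of this step move between two kinds of calculation?

Si8-O4 has to form and Si8-C1 has to break, and in the same step C1-O4 drops to a single bond. The step drawn here, read from left to right, is a 1,2-shift of silicon from carbon to oxygen in an acylsilane.

Let us read the reactant `C[C:1](=[O:4])[SiH2:8]CC(C)C` outward from its reacting atoms. C1 is the carbonyl carbon, and as drawn it carries a methyl group, a double bond to O4 and a single bond to Si8. O4 is terminal, bonded to C1 alone. Si8 has four single bonds: one to C1, two to hydrogens and one to the methylene end of an isobutyl group. That methylene is joined to a carbon bearing one hydrogen and two methyl groups. The molecule is neutral as drawn and contains no ring. No hydrogen moves in this step, and no bond of the isobutyl group changes. The methyl group on C1 also stays where it is.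

The product is `C[C:1][O:4][SiH2:8]CC(C)C`, and what is new in it is the silicon-oxygen link. O4 now bears two atoms, C1 and Si8. C1 now bears the methyl group and O4, and it is drawn with those two neighbours and no hydrogen. Si8 now bears O4, along with its two hydrogens and the isobutyl group.

Barriers from the reactant at its lowest located minimum, in electronic energy, in the gas phase, on geometries optimised at B3LYP-D3(BJ)/def2-SVP. Between B3LYP-D3(BJ)/def2-SVP and ωB97M-V/def2-TZVP this step's barrier moves by -6.8 kcal/mol: from 37.1 kcal/mol to 30.3 kcal/mol. Eight of ten of the 43 steps of its class computed alike show a move between -7.8 kcal/mol and -6.7 kcal/mol, with a median of -7.1 kcal/mol: this step lies inside that span. For a next step of this class computed alike: add the class's median to the barrier at B3LYP-D3(BJ)/def2-SVP and allow for 0.7 kcal/mol: in eight of ten or more of these steps the sum lay that near the barrier at ωB97M-V/def2-TZVP. For this step the sum is 30.0 kcal/mol and the barrier at ωB97M-V/def2-TZVP 30.3 kcal/mol: 0.3 kcal/mol apart, within the allowance; taken as it is, the barrier at B3LYP-D3(BJ)/def2-SVP misses that at ωB97M-V/def2-TZVP by 6.8 kcal/mol; this step is itself among the 43 steps counted.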